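`O=[N+]([O-])[C@H:6]([CH2:8][CH:9]=[CH2:1])[CH:2]=[CH2:4]>>O=[N+]([O-])/[CH:6]=[CH:2]\[CH2:4][CH2:1][CH:9]=[CH2:8]`

`c1cc([C@@H:6]([CH2:8][CH:9]=[CH2:1])[CH:2]=[CH2:4])co1>>c1cc(/[CH:6]=[CH:2]\[CH2:4][CH2:1][CH:9]=[CH2:8])co1`

Taken from left to right as drawn, the one reaction is a Cope rearrangement and so is the other.

Both reactions have the same six reacting carbons, C1, C2, C4, C6, C8 and C9, and the same bond changes among them. On the left-hand side of each stands one molecule with an open-chain diene unit, in which the stereocentre C6 carries a hydrogen, a vinyl group built from C2 and C4, and an allyl group running from C8 through C9 to C1. On the right-hand side stands again one molecule, with its reacting carbons in the open-chain sequence C6, C2, C4, C1, C9, C8 and no stereocentre. The right-hand side has a new single bond C1-C4, and C8-C6 is gone. C1-C9 and C2-C4, double on the left-hand side, are single on the right-hand side; C9-C8 and C6-C2, single on the left-hand side, are double on the right-hand side. The one group changed is the substituent on C6: a nitro group in the nitro member, a 3-furyl group in the 3-furyl member. On the left-hand side it stands on C6, one end of the C8-C6 bond that breaks; on the right-hand side it stands on the same atom, now one end of the C6-C2 double bond.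

A difference of 1.0 kcal/mol or less is too close to call; above that, the lower reaction energy is the more negative or less positive one; gas phase and electronic energy are common to the four reaction energies; structures are not part of the comparison: reactants and products are those optimised at B3LYP-D3(BJ)/def2-SVP for both levels; right-hand side less left-hand side, taken between the reactant and the product, each at its lowest located minimum: that is either member's reaction energy. At B3LYP-D3(BJ)/def2-SVP the reaction energy of the nitro member is 0.7 kcal/mol and that of the 3-furyl member -5.3 kcal/mol: the 3-furyl member is lower in reaction energy by 6.0 kcal/mol. The reaction energies at B3LYP-D3(BJ)/def2-TZVP are 1.4 kcal/mol (the nitro member) and -4.4 kcal/mol (the 3-furyl member): the 3-furyl member is lower in reaction energy by 5.8 kcal/mol. Run the 3-furyl member's reaction forwards and the nitro member's backwards, on paper: the energy of that exchange is the 3-furyl member's reaction energy less the nitro member's. Between B3LYP-D3(BJ)/def2-SVP and B3LYP-D3(BJ)/def2-TZVP the shifts in reaction energy are +0.7 kcal/mol for the nitro member, +0.9 kcal/mol for the 3-furyl member; the difference between the two changes by 0.2 kcal/mol, from -6.0 kcal/mol to -5.8 kcal/mol. From 192 reactions of this class 249 pairs were formed and counted: one reaction energy shifts by 0.5 kcal/mol and a pair's difference by 0.5 kcal/mol (median sizes); in eight pairs out of ten the difference changes by 0.9 kcal/mol at most; of 184 pairs with a lower member at B3LYP-D3(BJ)/def2-SVP, that member is still the lower at B3LYP-D3(BJ)/def2-TZVP in 166, the other one in none, and the call is too close in 18; this pair was itself counted. For a pair of the class that was not counted, the difference at B3LYP-D3(BJ)/def2-SVP serves as the estimate at B3LYP-D3(BJ)/def2-TZVP, to within 0.9 kcal/mol eight times out of ten; the lower member stays the lower in 166 of 184 pairs that can be ranked; here the difference is no steadier than a single reaction energy, whose median shift is 0.5 kcal/mol against 0.5 kcal/mol; the counts compare one setting with the other and give no verdict on either level. Held against that rule, this pair's difference changes by 0.2 kcal/mol, within the rule's 0.9 kcal/mol; at B3LYP-D3(BJ)/def2-SVP as at B3LYP-D3(BJ)/def2-TZVP, the lower reaction energy belongs to the 3-furyl member.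

How often such an estimate holds was counted on some computed cases of the class; for further cases it may hold less often.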